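`C[C:5]([CH:9]=[CH2:7])=[CH2:1].N#C[C:8]#[CH:2]`

Exam question: what does exchanging the methyl group on C5 for a phenylsulfonyl group do to the barrier of this cycloaddition?

As drawn, the diene `C[C:5]([CH:9]=[CH2:7])=[CH2:1]` bears a methyl group on C5, and the alkyne `N#C[C:8]#[CH:2]` bears a cyano group on C8. In the other member, the diene `O=S(=O)(c1ccccc1)[C:5]([CH:9]=[CH2:7])=[CH2:1]` bears a phenylsulfonyl group on C5 instead. C7-C2 and C1-C8 form, closing the six-membered ring of `C[C:5]1=[CH:9][CH2:7][CH:2]=[C:8](C#N)[CH2:1]1`. C5 forms no new bond; it sits next to C1, an atom that does.

The forecaster reasoned that electrons should flow from the diene into the electron-poor alkyne. The methyl group was expected to push density into the diene and tighten the orbital match. The phenylsulfonyl group was expected to withdraw density from the diene and widen the orbital gap. The forecaster concluded that the methyl diene would react over the lower barrier, and the forecaster guessed the size of the gap.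

The level is ωB97M-V/def2-TZVP//B3LYP-D3(BJ)/def2-SVP in the gas phase, the energies are given in electronic energy and a barrier is counted from the separated molecules, unless something else is named. On the direction of the effect, the blind forecast that the methyl member would have the lower barrier does not hold: the barrier in electronic energy above the separated molecules at ωB97M-V/def2-TZVP//B3LYP-D3(BJ)/def2-SVP in the gas phase for the phenylsulfonyl member, 16.3 kcal/mol, is lower than that for the methyl member, 20.0 kcal/mol. The blind forecast of 3.5 kcal/mol for the gap by which the methyl member would lie below the other, both barriers taken in electronic energy above the separated molecules at ωB97M-V/def2-TZVP//B3LYP-D3(BJ)/def2-SVP in the gas phase, came out 7.2 kcal/mol too large. Between the two members, the barrier in electronic energy above the separated molecules at ωB97M-V/def2-TZVP//B3LYP-D3(BJ)/def2-SVP in the gas phase of the phenylsulfonyl member lies 3.7 kcal/mol below that of the methyl member.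

Next come the two saddle points. Bond orders are Wiberg bond orders in the IAO basis, at B3LYP-D3(BJ)/def2-SVP. The transition state is early in both members. The varied group stands beside C1. The bond to ask about now is C1-C8. The methyl member shows lengths of 2.13 Å for C7-C2 and 2.51 Å for C1-C8 at the transition state of the methyl member, and the phenylsulfonyl member shows lengths of 2.17 Å for C7-C2 and 2.48 Å for C1-C8 at the transition state of the phenylsulfonyl member. The two members are about the same in the C1-C8 distance, the mean share of their change in bond order that the two forming bonds have made and the synchronicity, all at the transition state.

The remaining forming bond is C7-C2, at the other end of the diene. For that bond, C7-C2 at the transition state of the phenylsulfonyl member, 2.17 Å, is longer than that bond at the transition state of the methyl member, 2.13 Å. Within the methyl member, at the transition state of the methyl member, C7-C2 is further along than C1-C8.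

At the product end, the reaction energy in electronic energy between the separate, relaxed molecules of the two sides at ωB97M-V/def2-TZVP//B3LYP-D3(BJ)/def2-SVP in the gas phase for the methyl member, -69.0 kcal/mol, is higher than that for the phenylsulfonyl member, -72.0 kcal/mol. Finally, the barrier in electronic energy above the separated molecules at B3LYP-D3(BJ)/def2-SVP in the gas phase for the phenylsulfonyl member, 10.7 kcal/mol, is lower than that for the methyl member, 13.8 kcal/mol.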